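Question: given `CC[CH:4]([C-:8]=[NH2+:7])[O:5]C>>CC/[CH:4]=[C:8](/[O:5]C)[NH2:7]`, how does the methoxy group travel from C4 to C8, what does the transition state look like, and how high is the barrier?

The forecaster thought of the reactant as a neutral carbene with an amino group on C8, although it is drawn with a negative formal charge on C8 and a positive one on N7. It pictured the methoxy group sliding from C4 onto the neighbouring carbon, and it expected O5 to bridge both carbons in a three-membered ring at the saddle point. As drawn, C4-O5 breaks and C8-O5 forms. The reactant is `CC[CH:4]([C-:8]=[NH2+:7])[O:5]C` and the product is `CC/[CH:4]=[C:8](\[NH2:7])[O:5]C`, in which N7 is a neutral amino group and C4 and C8 share a double bond.

On the barrier, the forecaster reasoned from opposing influences. It thought that an oxygen substituent would migrate with more difficulty than hydrogen or an alkyl group, because oxygen should bridge poorly. It argued that the amino group would stabilise the carbene-like centre and should thereby raise the barrier. Against this, the forecaster expected a strongly downhill step, and it thought the ethyl group on C4 would help to carry positive character developing there. The barrier it guessed was a balance of these influences.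

On the geometry, the forecaster expected O5 to stand roughly midway between the two carbons. The breaking bond should be stretched beyond a normal single bond, and the forming bond should still be long. The forecaster judged that breaking and forming would be alike in progress. It reasoned that the downhill energy would pull the saddle point toward the reactant while the reluctant oxygen would push it toward the product, so it guessed a central transition state.

Now the calculation, geometry at the outset. The path has a single stage. The forming bond appears in the optimised saddle point as C8-O5 measuring 1.82 Å at the transition state, on its way to C8-O5 measuring 1.36 Å at the product end of the path. The blind forecast of 1.95 Å for C8-O5 at the transition state came out 0.13 Å too long, which counts as a hit. The breaking bond starts as C4-O5 measuring 1.44 Å at the reactant end of the path, and the saddle point has C4-O5 measuring 1.91 Å at the transition state. For this second distance, the forecast of 1.82 Å for C4-O5 came out 0.09 Å too short, which counts as a hit.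

How far have the bonds come at that point? A convention is needed here: charges are IAO charges and bond orders are Wiberg bond orders in the IAO basis, at B3LYP-D3(BJ)/def2-SVP. The two bonds to oxygen appear as C8-O5 with a bond order of 0.50 at the transition state and C4-O5 with a bond order of 0.46. The bonds of C8 to its other two labelled neighbours show C8-N7 with a bond order of 1.34 and C8-C4 with a bond order of 1.34. Counted as progress, C8-O5 has made 45% of its change in bond order, and C4-O5 has made 55% of its change in bond order. On average the two forming and breaking bonds stand at 50% of their change in bond order. On the position of the saddle point along the path: the blind forecast that the transition state would be central holds: the transition state is central.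

The charges on the three ring atoms can be followed from the reactant end. The carbene-like carbon goes from C8 with a charge of -0.18 e at the reactant end of the path to C8 with a charge of -0.10 e at the transition state. The migrating oxygen goes from O5 with a charge of -0.41 e at the reactant end of the path to O5 with a charge of -0.41 e at the transition state. The carbon it leaves goes from C4 with a charge of 0.07 e at the reactant end of the path to C4 with a charge of 0.09 e at the transition state.

Finally the energies, with their convention stated once: energies are given in electronic energy at ωB97M-V/def2-TZVP//B3LYP-D3(BJ)/def2-SVP in the gas phase, unless something else is named, and a barrier is counted from the minimum at the reactant end of the path. For the step from end to end the computation yields a reaction energy in electronic energy between the minima at the two ends of the path at ωB97M-V/def2-TZVP//B3LYP-D3(BJ)/def2-SVP in the gas phase that comes to -33.4 kcal/mol. The climb to the saddle point comes out as a barrier in electronic energy above the minimum at the reactant end of the path at ωB97M-V/def2-TZVP//B3LYP-D3(BJ)/def2-SVP in the gas phase that comes to 52.6 kcal/mol. The blind forecast of 30.0 kcal/mol for the barrier in electronic energy above the minimum at the reactant end of the path at ωB97M-V/def2-TZVP//B3LYP-D3(BJ)/def2-SVP in the gas phase came out 22.6 kcal/mol too low.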